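The forecaster reasoned from the drawn step `C/[N:2]=[CH:8]/[O:7][c:4]1ccc(C2CCC2)cn1>>C[N:2]([CH:8]=[O:7])[c:4]1ccc(C2CCC2)cn1` that N2, C8, O7 and C4 would all have to be bonded within one cyclic arrangement. The step drawn here, read from left to right, is a Chapman rearrangement.

Read off the structures, C4 is a carbon of a pyridine ring and stands next to the ring nitrogen, and the cyclobutyl group stands across the ring from C4. In the reactant C4 carries O7, O7 is joined to C8, and C8 is joined by a double bond to N2, which bears a methyl group. In the product N2 carries the methyl group, C4 and C8, and C8 is joined by a double bond to O7. The methyl group stays on N2 on both sides of the arrow, and the hydrogen stays on C8. The drawn change is plain: C4-N2 forms, C4-O7 breaks, O7-C8 rises to a double bond and C8-N2 drops to a single bond.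

The forecaster pictured C4 becoming partly tetrahedral on the way across, with the ring absorbing negative charge. It reasoned that the ring nitrogen next to C4 should stabilise that charge through its electronegativity and a low-lying empty orbital. A pyridine ring of this kind was thought to migrate more readily than a plain benzene ring. The forecaster judged that the cyclobutyl group was too remote to count for much. The methyl group on N2 should make that nitrogen slightly more nucleophilic at small cost. The forecaster assumed that rotation about the carbon-oxygen bond would be the main reorganization needed. The forecaster argued that the help from the ring nitrogen would still leave the cost of the cyclic arrangement in place, and that this cost should fix the barrier. Both partial bonds should be long and similar at the saddle point, and the forecaster guessed a length for each. The forecaster concluded that the transition state would be central.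

Three questions now stand open: the height of the climb, the lengths of the two partial bonds, and the position of the saddle point on the path. The calculation finds a saddle point with a single imaginary frequency of 576i cm-1, and the path runs in one stage. For the energies, here the level is ωB97M-V/def2-TZVP//B3LYP-D3(BJ)/def2-SVP in the gas phase, energies are told in electronic energy and a barrier is measured from the reactant at its lowest located minimum, save where something else is named. The overall change amounts to a -22.1 kcal/mol reaction energy at ωB97M-V/def2-TZVP//B3LYP-D3(BJ)/def2-SVP in the gas phase, in electronic energy, between the reactant and the product, each at its lowest located minimum. The climb itself comes out as a 41.0 kcal/mol barrier at ωB97M-V/def2-TZVP//B3LYP-D3(BJ)/def2-SVP in the gas phase, in electronic energy, above the reactant at its lowest located minimum. The blind forecast of 30.0 kcal/mol for the barrier in electronic energy above the reactant at its lowest located minimum at ωB97M-V/def2-TZVP//B3LYP-D3(BJ)/def2-SVP in the gas phase came out 11.0 kcal/mol too low.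

How long are the partial bonds? For reference, the calculation has C4-O7 measuring 1.38 Å at the reactant end of the path and C4-N2 measuring 1.42 Å at the product end of the path. The optimised structure of the saddle point has C4-N2 measuring 1.86 Å at the transition state. The forecast of 1.90 Å for C4-N2 came out 0.04 Å too long, which counts as a hit. The bond being broken comes next, with C4-O7 measuring 1.74 Å. The forecast of 1.98 Å for C4-O7 came out 0.24 Å too long.

The remaining question concerns bonding, and charges are IAO charges and bond orders are Wiberg bond orders in the IAO basis, at B3LYP-D3(BJ)/def2-SVP. The two bonds to C4 stand at a bond order of 0.47 for C4-N2 at the transition state and a bond order of 0.52 for C4-O7. The two bonds to C8 stand at a bond order of 1.32 for O7-C8 and a bond order of 1.60 for C8-N2. Measured as progress, C4-N2 has made 44% of its change in bond order, and C4-O7 has made 46% of its change in bond order. The two forming and breaking bonds have made 45% of their change in bond order on average. C4-O7 and C4-N2 are about equally far along at the transition state, with a synchronicity of 0.99 at the transition state. Of the stretching of the two forming and breaking bonds in the imaginary mode, C4-O7 makes up 59%. The blind forecast that the transition state would be central holds: the saddle point is central.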